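What does it take to turn the two molecules of `C[C:4](Cl)=[C:5]=O.CC(C)[CH:6]=[O:1]>>CC(C)[C@@H:6]1[C@@:4](C)(Cl)[C:5](=O)[O:1]1` into the product, and how near can someone come who sees only the structures?

The forecaster thought the carbonyl oxygen O1 would attack the central carbon C5 of the other molecule. It reasoned that C5 would be the electrophilic site, and that the chlorine on C4 would make that carbon poorer in electrons. The forecaster assumed that the chlorine would lower the energy of the empty orbital at C5. It pictured the oxygen lone pair meeting that orbital, and it expected C4 to swing toward C6 during the attack.

From this picture the forecaster drew its expectations for the two lengths. C5-O1 should already be a short contact at the saddle point, and C4-C6 should still be a long one. The forecaster reasoned that no catalyst or polar medium would stabilise the charge separation as O1 donates to C5, and it expected the barrier to carry that cost. The forecaster pictured one bond advanced and the other hardly begun at the saddle point, and it concluded that the transition state would be central on the path.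

Keep those expectations in mind: one for each new bond, one for the barrier and one for the place of the saddle point on the path. Now let us follow the calculation, slowly and one question at a time.

Begin with who is who. Partner A is `C[C:4](Cl)=[C:5]=O`, which bears C4 and C5, and partner B is `CC(C)[CH:6]=[O:1]`, which bears O1 and C6. The product is drawn with a four-membered ring. C4-C6 and C5-O1 are its new bonds. Along the path the bonds change in one stage.

Now take the saddle point itself, one new bond at a time. The optimised structure has C5-O1 measuring 1.83 Å at the transition state. The forecast of 1.82 Å for C5-O1 is 0.01 Å shorter than the calculated value and counts as a hit. Turn to the other new bond, and the same structure has C4-C6 measuring 2.36 Å. The forecast of 2.25 Å for C4-C6 is 0.11 Å shorter than the calculated value and counts as a hit. For scale, the finished ring carries C5-O1 measuring 1.36 Å at the product end of the path and C4-C6 measuring 1.55 Å.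

A second way to read the saddle point is through its electrons. The bond orders are of Wiberg's kind, in the IAO basis, at B3LYP-D3(BJ)/def2-SVP. The two new bonds show a bond order of 0.40 for C5-O1 at the transition state and a bond order of 0.26 for C4-C6. The two reacting bonds drawn double in the partners show a bond order of 1.34 for C4-C5 and a bond order of 1.44 for C6-O1. Where does that put the new bonds on their way to the product? C5-O1 has covered 38% of the way to its product bond order, and C4-C6 has covered 26% of the way to its product bond order. On average the two forming bonds stand at 32% of their change in bond order. The blind forecast that the transition state would be central does not hold: the saddle point is early.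

That leaves the energies, so we need a convention for them. The level is ωB97M-V/def2-TZVP//B3LYP-D3(BJ)/def2-SVP in the gas phase and the energies are given in electronic energy, unless something else is named; a barrier is counted from the complex of the two partners. Reaching the saddle point asks each partner to change shape, and the electronic distortion energy of partner A at B3LYP-D3(BJ)/def2-SVP in the gas phase, 20.6 kcal/mol, is larger than that of partner B, 6.6 kcal/mol. Against that price stands an electronic interaction energy of -10.8 kcal/mol between the two distorted partners at the transition state at B3LYP-D3(BJ)/def2-SVP in the gas phase.

The orbitals come next. The frontier levels of the first molecule are the HOMO of partner A at -6.2 eV at B3LYP-D3(BJ)/def2-SVP and the LUMO of partner A at -1.9 eV at B3LYP-D3(BJ)/def2-SVP. Those of the second are the HOMO of partner B at -6.9 eV at B3LYP-D3(BJ)/def2-SVP and the LUMO of partner B at -0.7 eV at B3LYP-D3(BJ)/def2-SVP. The gap from the HOMO of partner B to the LUMO of partner A at B3LYP-D3(BJ)/def2-SVP, 5.0 eV, is smaller than the gap from the HOMO of partner A to the LUMO of partner B at B3LYP-D3(BJ)/def2-SVP, 5.5 eV.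

Across the whole path, from one end to the other, the calculation finds a reaction energy of -35.7 kcal/mol in electronic energy between the minima at the two ends of the path at ωB97M-V/def2-TZVP//B3LYP-D3(BJ)/def2-SVP in the gas phase.

And how high is the climb to the saddle point? The barrier in electronic energy above the complex of the two partners in the gas phase, always with the saddle point and the minima on both sides as optimised at B3LYP-D3(BJ)/def2-SVP, comes to 22.3 kcal/mol at B3LYP-D3(BJ)/def2-SVP, 22.0 kcal/mol at B3LYP/6-31G(d), 24.8 kcal/mol at M06-2X/def2-TZVP, 19.9 kcal/mol at PBE0-D3(BJ)/def2-SVP and 23.9 kcal/mol at ωB97M-V/def2-TZVP. The blind forecast of 28.0 kcal/mol for the barrier in electronic energy above the complex of the two partners at ωB97M-V/def2-TZVP//B3LYP-D3(BJ)/def2-SVP in the gas phase lies 4.1 kcal/mol over the calculated value.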